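`C[C:9]#[N+:2][N-:4]c1ccccc1.CO[CH:3]=[CH2:1]`

The nitrile carbon C9 carries a methyl group, and the end nitrogen N4 carries a phenyl ring. N2 stands between them, with the formal positive charge on N2 and the formal negative charge on N4. In the partner molecule, C3 bears a methoxy group and C1 is a methylene end. The step as drawn is `C[C:9]#[N+:2][N-:4]c1ccccc1.CO[CH:3]=[CH2:1]>>CO[C@@H:3]1[C:9](C)=[N:2][N:4](c2ccccc2)[CH2:1]1`. The step drawn here, read from left to right, is a 1,3-dipolar cycloaddition of a nitrile imine to an alkene. Two bonds form, C9-C3 and N4-C1, while C9-N2 drops to a double bond and C3-C1 drops to a single bond. The product holds a five-membered ring, with the methoxy group on C3, the methyl group on C9 and the phenyl ring on N4.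

The saddle point and the minima on both sides were optimised at B3LYP-D3(BJ)/def2-SVP, and every other level here is a single point on those structures. How high is the barrier at this saddle point, and how far does the number differ from level to level? What reaction energy does each level give?

Unless the sentence names something else, read every energy as electronic energy at B3LYP-D3(BJ)/def2-SVP in the gas phase and every barrier as measured from the separated molecules. The optimisation level itself gives a barrier of 5.4 kcal/mol above the separated molecules, in electronic energy at B3LYP-D3(BJ)/def2-SVP in the gas phase. The first single point yields a barrier of 7.2 kcal/mol above the separated molecules, in electronic energy at PBE0-D3(BJ)/def2-TZVP//B3LYP-D3(BJ)/def2-SVP in the gas phase. Two further single points share one functional and differ in basis set. One of this pair yields a barrier of 7.3 kcal/mol above the separated molecules, in electronic energy at M06-2X/6-31G(d)//B3LYP-D3(BJ)/def2-SVP in the gas phase. The other arrives at a barrier of 8.9 kcal/mol above the separated molecules, in electronic energy at M06-2X/6-311+G(d,p)//B3LYP-D3(BJ)/def2-SVP in the gas phase. The last single point gives a barrier of 9.5 kcal/mol above the separated molecules, in electronic energy at ωB97M-V/def2-TZVP//B3LYP-D3(BJ)/def2-SVP in the gas phase.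

Now the whole step, from the two open-chain reactants to the ring. The optimised structures give a reaction energy that comes to -59.2 kcal/mol between the separate, relaxed molecules of the two sides, in electronic energy at B3LYP-D3(BJ)/def2-SVP in the gas phase. In the same order, the single points begin with a reaction energy that comes to -62.7 kcal/mol between the separate, relaxed molecules of the two sides, in electronic energy at PBE0-D3(BJ)/def2-TZVP//B3LYP-D3(BJ)/def2-SVP in the gas phase. The pair with the shared functional yields a reaction energy that comes to -66.7 kcal/mol between the separate, relaxed molecules of the two sides, in electronic energy at M06-2X/6-31G(d)//B3LYP-D3(BJ)/def2-SVP in the gas phase. Its second member gives a reaction energy that comes to -62.8 kcal/mol between the separate, relaxed molecules of the two sides, in electronic energy at M06-2X/6-311+G(d,p)//B3LYP-D3(BJ)/def2-SVP in the gas phase. The last single point arrives at a reaction energy that comes to -64.2 kcal/mol between the separate, relaxed molecules of the two sides, in electronic energy at ωB97M-V/def2-TZVP//B3LYP-D3(BJ)/def2-SVP in the gas phase.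

The barriers remain, each set beside the optimisation level, in the same order as before. Set against B3LYP-D3(BJ)/def2-SVP, PBE0-D3(BJ)/def2-TZVP//B3LYP-D3(BJ)/def2-SVP raises the barrier, counted from the separated molecules, by 1.8 kcal/mol; both barriers are in electronic energy in the gas phase. For the pair with the shared functional, set against B3LYP-D3(BJ)/def2-SVP, M06-2X/6-31G(d)//B3LYP-D3(BJ)/def2-SVP raises the barrier, counted from the separated molecules, by 1.9 kcal/mol; both barriers are in electronic energy in the gas phase. For its second member, set against B3LYP-D3(BJ)/def2-SVP, M06-2X/6-311+G(d,p)//B3LYP-D3(BJ)/def2-SVP raises the barrier, counted from the separated molecules, by 3.5 kcal/mol; both barriers are in electronic energy in the gas phase. Finally, set against B3LYP-D3(BJ)/def2-SVP, ωB97M-V/def2-TZVP//B3LYP-D3(BJ)/def2-SVP raises the barrier, counted from the separated molecules, by 4.1 kcal/mol; both barriers are in electronic energy in the gas phase.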